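`Fc1ccccc1[C@H:3]1[CH:7]=[CH:2][CH2:5][N:6]=[N:4]1`

Two bonds have to break: C3-N4 and C5-N6. Four further bonds keep their atoms and change their order. C3-C7 rises to a double bond, and so does C2-C5. N6-N4 rises to a triple bond. C7-C2 drops to a single bond.

The atoms that carry these labels sit in one ring. The reactant `Fc1ccccc1[C@H]1C=CCN=N1`, with its labels `Fc1ccccc1[C@H:3]1[CH:7]=[CH:2][CH2:5][N:6]=[N:4]1`, is a ring of six atoms, four carbons and two nitrogens, and it runs C3, C7, C2, C5, N6, N4 and back to C3. C3 carries one hydrogen and a fluorinated phenyl ring, its fluorine on the carbon next to the point of attachment. C7 and C2 each carry one hydrogen and share the ring's carbon-carbon double bond. C5 is a methylene carbon. N6 and N4 share a double bond. No atom bears a formal charge.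

On the right of the arrow stand two molecules, `C=C/C=C\c1ccccc1F`, labelled `Fc1ccccc1/[CH:3]=[CH:7]\[CH:2]=[CH2:5]`, and `N#N`. What is left of the ring in the first of them is the open chain C3, C7, C2, C5, with the aryl ring and C2 drawn cis across C3-C7 and C5 as a methylene end. No hydrogen moves: each carbon of the chain has the same number of hydrogens on both sides of the arrow. The fluorinated ring stands outside the list of bonds that change. C3 is a stereocentre in the reactant and carries a double bond in the diene, so that stereocentre is gone on the right.

The step drawn here, read from left to right, is a retro-Diels-Alder loss of dinitrogen from a 3,6-dihydropyridazine to a diene.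

What do the two ring bonds that have to break look like on the climb, and what energy goes with them? The level is B3LYP-D3(BJ)/def2-SVP in the gas phase and the energies are given in electronic energy, unless something else is named; a barrier is counted from the minimum at the reactant end of the path. The charges are IAO charges and the bond orders are of Wiberg's kind, in the IAO basis. On the climb, 24% into the stretch of the path in which the bonds change, the electronic energy at B3LYP-D3(BJ)/def2-SVP in the gas phase stands at 8.2 kcal/mol above the minimum at the reactant end of the path; C3-N4 is 1.84 Å long (bond order 0.65), C5-N6 is 1.61 Å long (0.82).

How high is the top of that climb? The climb comes out as a 9.6 kcal/mol barrier in electronic energy above the minimum at the reactant end of the path at B3LYP-D3(BJ)/def2-SVP in the gas phase. Beside it stands a 13.8 kcal/mol barrier in electronic energy above the minimum at the reactant end of the path at ωB97M-V/def2-TZVP//B3LYP-D3(BJ)/def2-SVP in the gas phase.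

Where on the path does that top lie? The transition state lies at 34% of the stretch of the path in which the bonds change. Judged by how far the bond changes have come, the transition state is early.

The next place to look is beyond the transition state, again at C3-N4 and C5-N6, the two links that still tie N6 and N4 to the carbon chain. Beyond it, 48% into the stretch of the path in which the bonds change, the electronic energy at B3LYP-D3(BJ)/def2-SVP in the gas phase stands at 6.3 kcal/mol above the minimum at the reactant end of the path; C3-N4 is 2.09 Å long (bond order 0.32), C5-N6 is 1.86 Å long (0.46). The point at 48% of that stretch is not the path's end: its energy stands 40.4 kcal/mol above the minimum at the product end of the path. The step has a reaction energy in electronic energy between the minima at the two ends of the path at B3LYP-D3(BJ)/def2-SVP in the gas phase that comes to -34.1 kcal/mol.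

Do the two carbon-nitrogen bonds change together or one after the other? Along the path the bonds change in one stage. C3-N4 is half changed at 37% of the stretch of the path in which the bonds change, and C5-N6 is half changed at 46% of that stretch.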